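`COC(=O)O[C:6](=[CH2:4])[CH2:8][O:1][S@@:3](C)=O`

On the allyl unit, C8 is a methylene carbon bearing O1, C6 carries the oxygen of a methyl carbonate group, and C4 is the terminal methylene end of the double bond to C6. O1 links C8 to S3, and S3 holds a methyl group and a second oxygen.

What is drawn to happen? The step reads `COC(=O)O[C:6](=[CH2:4])[CH2:8][O:1][S@@:3](C)=O>>COC(=O)O[C:6]([CH2:4][S@:3](C)(=O)=[O:1])=[CH2:8]`. As drawn, from left to right, this step is a [2,3] rearrangement of an allyl sulfinate to an allyl sulfone. C4-S3 forms and C8-O1 breaks. C6-C8 rises to a double bond, C4-C6 drops to a single bond, and O1-S3 gains double-bond character. At the transition state the reacting atoms form a ring of five atoms.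

Which way should the energy go, and how hard should the path be? From the structures one would expect the sulfur centre to govern the energetics. The forecaster reasoned that a sulfone had two strong sulfur-oxygen double bonds where a sulfinate had one. The forecaster judged that giving up a carbon-oxygen single bond and a sulfur-oxygen single bond for a carbon-sulfur bond and a second sulfur-oxygen double bond would release energy. The forecaster reasoned that a neutral sulfinate lacked any charge to drive the reorganization, so the barrier should stand above those of anionic variants.

How high is the barrier, then? Unless something else is named, an energy here is an electronic energy at ωB97M-V/def2-TZVP on geometries from B3LYP-D3(BJ)/def2-SVP in the gas phase, and a barrier is counted from the reactant at its lowest located minimum. The calculation gives a barrier in electronic energy above the reactant at its lowest located minimum at ωB97M-V/def2-TZVP//B3LYP-D3(BJ)/def2-SVP in the gas phase that comes to 38.0 kcal/mol. The blind forecast of 28.0 kcal/mol for the barrier in electronic energy above the reactant at its lowest located minimum at ωB97M-V/def2-TZVP//B3LYP-D3(BJ)/def2-SVP in the gas phase lies 10.0 kcal/mol under the calculated value.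

What does the kind of energy do to that figure? Zero-point energy is the vibrational energy that a molecule keeps even at absolute zero. With that term included, the step shows a barrier in electronic energy with zero-point energy above the reactant at its lowest located minimum at ωB97M-V/def2-TZVP//B3LYP-D3(BJ)/def2-SVP in the gas phase that comes to 36.7 kcal/mol. Enthalpy brings a barrier in enthalpy above the reactant at its lowest located minimum at ωB97M-V/def2-TZVP//B3LYP-D3(BJ)/def2-SVP in the gas phase that comes to 36.5 kcal/mol. Free energy brings a barrier in free energy (harmonic, 1 atm) above the reactant at its lowest located minimum at ωB97M-V/def2-TZVP//B3LYP-D3(BJ)/def2-SVP in the gas phase that comes to 37.3 kcal/mol. The treatment of low modes then gives a barrier in free energy (low modes after Grimme, 1 atm) above the reactant at its lowest located minimum at ωB97M-V/def2-TZVP//B3LYP-D3(BJ)/def2-SVP in the gas phase that comes to 37.1 kcal/mol. Moving to the other standard state, the harmonic treatment gives a barrier in free energy (harmonic, 1 M) above the reactant at its lowest located minimum at ωB97M-V/def2-TZVP//B3LYP-D3(BJ)/def2-SVP in the gas phase that comes to 37.3 kcal/mol, and the low-mode treatment gives a barrier in free energy (low modes after Grimme, 1 M) above the reactant at its lowest located minimum at ωB97M-V/def2-TZVP//B3LYP-D3(BJ)/def2-SVP in the gas phase that comes to 37.1 kcal/mol.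

Where does the step lead? The calculation reports a reaction energy of -11.6 kcal/mol in electronic energy between the minima at the two ends of the path at ωB97M-V/def2-TZVP//B3LYP-D3(BJ)/def2-SVP in the gas phase. The path also shows a reaction energy of 3.6 kcal/mol in electronic energy between the minima at the two ends of the path at B3LYP-D3(BJ)/def2-SVP in the gas phase. The two sides show a reaction energy of -11.4 kcal/mol in electronic energy between the separate, relaxed molecules of the two sides at ωB97M-V/def2-TZVP//B3LYP-D3(BJ)/def2-SVP in the gas phase. The blind forecast of -21.0 kcal/mol for the reaction energy in electronic energy between the separate, relaxed molecules of the two sides at ωB97M-V/def2-TZVP//B3LYP-D3(BJ)/def2-SVP in the gas phase lies 9.6 kcal/mol under the calculated value.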